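A: Start from the drawing, `CC(C)[C:7]([CH2:1][O:6][CH:4]=[CH2:8])=[CH2:3]`. O6 carries a vinyl group, C4 and C8, on one side and the methylene C1 on the other. C1 hangs on C7, and C7 is doubly bonded to the methylene end C3. The isopropyl group sits on C7.

B: So the substituent is on the middle carbon of the allyl part. What stands on the two ends that have to meet?

A: Only hydrogens, at C8 and at C3 alike. The product is `CC(C)[C:7](=[CH2:1])[CH2:3][CH2:8][CH:4]=[O:6]`. C8-C3 forms and O6-C1 breaks. C4-O6 rises to a double bond, C1-C7 rises to a double bond, C8-C4 drops to a single bond, and C7-C3 drops to a single bond. The reacting atoms form a ring of six atoms at the transition state, a chair.

B: What would one say about the height of the climb with only that in hand?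

A: The forecaster reasoned that the isopropyl group does not conjugate with either reacting end. It reasoned that two unsubstituted ends give no polar push or pull, so the barrier should stay close to that of the plain parent ether.

B: And the sequence of the two bonds?

A: The forecaster thought that the oxygen lone pairs and the developing carbonyl would ease the loosening at the carbon-oxygen bond. The new carbon-carbon bond was expected to be still long at the saddle point. The forecaster pictured a saddle point midway in geometry between the two ends, and it expected one passage with no intermediate plateau.

B: Then walk the path. Conventions, please.

A: For the energies, what follows is electronic energy at B3LYP-D3(BJ)/def2-SVP in the gas phase wherever nothing else is named, with each barrier counted from the minimum at the reactant end of the path. For the bonds, bond orders are Wiberg bond orders in the IAO basis.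

B: Where do the two ends C8 and C3 stand at the start of the stretch, and what has the ether linkage done there?

A: In the calculation, at 2% of the stretch of the path in which the bonds change the electronic energy at B3LYP-D3(BJ)/def2-SVP in the gas phase is 13.7 kcal/mol above the minimum at the reactant end of the path, with C8-C3 at 2.71 Å (bond order 0.05), O6-C1 at 1.48 Å (0.87).

B: Next the top. How high is it?

A: The path crests with a barrier of 27.0 kcal/mol in electronic energy above the minimum at the reactant end of the path at B3LYP-D3(BJ)/def2-SVP in the gas phase. Single points on the same geometries give a barrier of 32.4 kcal/mol in electronic energy above the minimum at the reactant end of the path at ωB97M-V/def2-TZVP//B3LYP-D3(BJ)/def2-SVP in the gas phase.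

B: And the estimate made from the drawing?

A: On the height, the blind forecast of 27.0 kcal/mol for the barrier in electronic energy above the minimum at the reactant end of the path at B3LYP-D3(BJ)/def2-SVP in the gas phase was exactly right, which counts as a hit.

B: Where along the stretch does that top lie?

A: The transition state comes at 40% of the stretch of the path in which the bonds change. Regarding its position, the blind forecast that the transition state would be central holds: judged by how far the bond changes have come, the transition state is central.

B: Which of the two bonds has come further at that place?

A: O6-C1 is further along than C8-C3 at the transition state. Over the whole path, O6-C1 is half changed at 38% of the stretch of the path in which the bonds change, and C8-C3 is half changed at 55% of that stretch. The blind forecast that O6-C1 would change before C8-C3 along the path holds: along the path C8-C3 lags behind O6-C1.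

B: Any pause on the way between those two marks?

A: As to the shape of the profile, the forecast that the path would run in one stage holds: the path has a single stage.

B: Then look at the far end: the new link between C8 and C3, and the gap between O6 and C1.

A: Close to the product side, at 97% of the stretch of the path in which the bonds change the electronic energy at B3LYP-D3(BJ)/def2-SVP in the gas phase is 3.2 kcal/mol below the minimum at the reactant end of the path, with C8-C3 at 1.66 Å (bond order 0.91), O6-C1 at 2.41 Å (0.04).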